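Two of the ring carbons in this case carry substituents, and they stand side by side: in `COC(=O)[C:9]1=[C:2](OC(C)C)[CH2:1][S:6](=O)(=O)[CH2:8]1` the carbon C9 bears a methyl ester group, and its neighbour C2, joined to C9 by the ring's double bond, bears an isopropoxy group through its oxygen. The reactant is a five-membered ring of four carbons and one sulfur. The other two ring carbons, C1 and C8, are methylene groups, each with two hydrogens, and both are bonded to S6, the sulfur atom, which also carries two oxo oxygens. C1 is therefore attached to the carbon with the isopropoxy group, and C8 to the carbon with the ester group. The step as drawn is `COC(=O)[C:9]1=[C:2](OC(C)C)[CH2:1][S:6](=O)(=O)[CH2:8]1>>COC(=O)[C:9]([C:2](OC(C)C)=[CH2:1])=[CH2:8].O=[S:6]=O`. The step drawn here, read from left to right, is a cheletropic loss of sulfur dioxide from a 3-sulfolene to a diene.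

Two bonds break, C1-S6 and C8-S6, and S6 is an end of both. S6 departs with its two oxygens as sulfur dioxide, `O=[S:6]=O`. The four ring carbons remain connected as an open chain, running C1, C2, C9, C8, in the diene `[CH2:1]=[C:2](OC(C)C)[C:9](=[CH2:8])C(=O)OC`. As drawn, no bond forms between atoms that were previously unconnected. The change within the chain lies in its bond orders. C1-C2 rises to a double bond. C9-C8 rises to a double bond. C2-C9 drops to a single bond. No hydrogen moves in the drawing: C1 and C8 each keep their two hydrogens and become the two methylene ends of the diene. The substituents stay where they were, with the isopropoxy group on C2 and the ester group on C9, so each ends up on an inner carbon of the chain. The two breaking bonds therefore have different surroundings as drawn: C1-S6 lies next to the carbon with the isopropoxy group, and C8-S6 next to the carbon with the ester group. The drawing fixes the connectivity at both ends of the step. The energy of the saddle point and the extent of bond change there lie outside what the two ends display.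

How far a bond has come means the share that it has made of its change in Wiberg bond order between the path's two ends; energies are electronic, at B3LYP-D3(BJ)/def2-SVP, in the gas phase, counted from the minimum at the reactant end of the path. The barrier comes to 19.6 kcal/mol, the reaction energy to 0.0 kcal/mol. The saddle point in numbers: C1-S6 2.09 Å (bond order 0.49) and C8-S6 2.45 Å (bond order 0.28). At the saddle point the two breaking bonds have come 51% of their way on the mean; its class, 495 steps computed alike, has a median of 54%, with eight of ten from 49% to 58%: this step lies inside that span. Halved at the median of their reaction energies, +1.0 kcal/mol, these steps show a median of 54% at the saddle points of the half with the lower reaction energies and of 55% in the other half: within a point of each other: in this class the two halves do not part; this step is of the half with the lower reaction energies. Taken class by class, 167 classes computed alike: the classes' saddle points lie at a median of 26% in the third with the most downhill median reaction energies (-107.9 kcal/mol to -35.0 kcal/mol), 39% in the middle third, 51% in the third at the uphill end (-7.8 kcal/mol to +38.4 kcal/mol); this step's class, at +1.0 kcal/mol, belongs to the last third; for related steps textbooks know this direction, the more downhill the earlier the saddle point, as the Hammond postulate. On a next step of this step's class allow for 5 points to either side of the class's median: eight of ten or more of its steps lie within that. On the same geometries the more reliable ωB97M-V/def2-TZVP gives this step a barrier of 33.7 kcal/mol and a reaction energy of +13.9 kcal/mol. At ωB97M-V/def2-TZVP the median reaction energy for this step's class would be about +14 kcal/mol in place of +1.0 kcal/mol.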